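`C[C:2](=[CH2:6])[O:7][CH2:4]/[CH:9]=[CH:5]/c1ccccn1`

Start with the bonds, class. One bond must be made, C6-C5, and one bond must be broken, O7-C4. Look at the reactant, `C[C:2](=[CH2:6])[O:7][CH2:4]/[CH:9]=[CH:5]/c1ccccn1`, and find these atoms. C6 is the methylene end of the enol ether, doubly bonded to C2, and C2 carries a methyl group and the oxygen O7. O7 is tied to the methylene carbon C4, C4 to C9, and C9 is doubly bonded to C5, the carbon that bears the pyridyl ring.

What else has to change once you join the two ends? Read the product, `C[C:2]([CH2:6][C@@H:5](c1ccccn1)[CH:9]=[CH2:4])=[O:7]`. C2-O7 rises to a double bond, and that gives you the ketone. C4-C9 rises to a double bond, and that gives you the vinyl group. C6-C2 drops to a single bond. C9-C5 drops to a single bond, and C5 now holds four different groups, so it is a stereocentre.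

How do the reacting atoms arrange themselves at the saddle point? They form a ring of six atoms, C6, C2, O7, C4, C9 and C5, and its shape is a chair. The saddle point and the minima on both sides of it were optimised at B3LYP-D3(BJ)/def2-SVP; every other level you meet today is a single point on those structures.

Now the open questions. How high is the barrier at the level of the geometries? What do the other four levels give for it? And by how much does each of them differ from the starting value?

One convention before any energy: unless something else is named, an energy here is an electronic energy at B3LYP-D3(BJ)/def2-SVP in the gas phase, and a barrier is counted from the reactant at its lowest located minimum.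

For the climb from the reactant to the chair, the barrier in electronic energy above the reactant at its lowest located minimum in the gas phase, always with the saddle point and the minima on both sides as optimised at B3LYP-D3(BJ)/def2-SVP, comes to 28.0 kcal/mol at B3LYP-D3(BJ)/def2-SVP, 25.8 kcal/mol at B3LYP-D3(BJ)/6-31G(d), 34.8 kcal/mol at M06-2X/def2-TZVP, 31.3 kcal/mol at PBE0-D3(BJ)/def2-SVP and 33.6 kcal/mol at ωB97X-D/def2-TZVP.

Does the step give energy back? At the level of the geometries you find a -15.5 kcal/mol reaction energy in electronic energy between the separate, relaxed molecules of the two sides at B3LYP-D3(BJ)/def2-SVP in the gas phase. With the other basis set on the same functional comes a -16.2 kcal/mol reaction energy in electronic energy between the separate, relaxed molecules of the two sides at B3LYP-D3(BJ)/6-31G(d)//B3LYP-D3(BJ)/def2-SVP in the gas phase. Next in line is a -16.5 kcal/mol reaction energy in electronic energy between the separate, relaxed molecules of the two sides at PBE0-D3(BJ)/def2-SVP//B3LYP-D3(BJ)/def2-SVP in the gas phase. Then you have a -14.3 kcal/mol reaction energy in electronic energy between the separate, relaxed molecules of the two sides at M06-2X/def2-TZVP//B3LYP-D3(BJ)/def2-SVP in the gas phase. The remaining value is a -17.6 kcal/mol reaction energy in electronic energy between the separate, relaxed molecules of the two sides at ωB97X-D/def2-TZVP//B3LYP-D3(BJ)/def2-SVP in the gas phase.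

Now back to the barrier and to the differences, level by level in the same order. Set against B3LYP-D3(BJ)/def2-SVP, B3LYP-D3(BJ)/6-31G(d)//B3LYP-D3(BJ)/def2-SVP lowers the barrier, counted from the reactant at its lowest located minimum, by 2.1 kcal/mol, both in electronic energy in the gas phase. Set against B3LYP-D3(BJ)/def2-SVP, PBE0-D3(BJ)/def2-SVP//B3LYP-D3(BJ)/def2-SVP raises the barrier, counted from the reactant at its lowest located minimum, by 3.4 kcal/mol, both in electronic energy in the gas phase. Set against B3LYP-D3(BJ)/def2-SVP, M06-2X/def2-TZVP//B3LYP-D3(BJ)/def2-SVP raises the barrier, counted from the reactant at its lowest located minimum, by 6.8 kcal/mol, both in electronic energy in the gas phase. And to close the list, set against B3LYP-D3(BJ)/def2-SVP, ωB97X-D/def2-TZVP//B3LYP-D3(BJ)/def2-SVP raises the barrier, counted from the reactant at its lowest located minimum, by 5.6 kcal/mol, both in electronic energy in the gas phase.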